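Here is the step as drawn: `C12=C[C@@H](OC(/[CH:7]=[CH:3]/C=C/C)=O)CC[C@@]1(O)C(=O)OC2.[CH:1]1=[CH:6]C[CH:8]=[CH:4]1>>C(/[C@H:3]1[C@H:8]2C[C@@H:6]([C@@H:7]1C(O[C@H]1CC[C@@]3(C(COC3=O)=C1)O)=O)[CH:1]=[CH:4]2)=C\C`. Begin with what sits on the reacting atoms, and take the substrate. C3 and C7 are joined by a double bond, and each carries one hydrogen. C7 also carries the carbonyl carbon of the ester group. C3 also carries a propenyl group, whose own double bond stands unchanged in the product. The ring system hangs on the ester oxygen, and none of its atoms is a reacting atom.

Now the cyclopentadiene. You see double bonds C8-C4 and C1-C6, with a single bond C4-C1 between them. Each of these four carbons carries one hydrogen, and a methylene group links C8 and C6.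

What has to change? Two bonds form, C3-C8 and C7-C6. C3-C7 becomes single, C8-C4 and C1-C6 drop to single bonds, and C4-C1 turns into a double bond.

In kind, the step is a Diels-Alder reaction.

That leaves you with open questions. Do the two new bonds stand equally far along at the transition state? Which partner gives electrons? How high does the barrier lie, and where does the step end? The neural network potential OrbMol v2 supplied both energies and geometries. The potential stands in for ωB97M-V/def2-TZVPD. Energies and geometries both include a correction from a small network taught on like steps at the potential's target DFT level.

Take the geometry of the saddle point. How long are the new bonds there? C7-C6 in the transition structure, 2.23 Å, is longer than C3-C8, 2.14 Å.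

GFN2-xTB provided both the charges and the Wiberg bond orders.

What do the bond orders say of the new bonds? You read C3-C8 with a bond order of 0.36 in the transition state and C7-C6 with a bond order of 0.30. And the bonds that were there in the reactants? The reacting bond of the substrate has C3-C7 with a bond order of 1.40 in the transition state. In the ring of the cyclopentadiene you find C8-C4 with a bond order of 1.44, C1-C6 with a bond order of 1.46 and C4-C1 with a bond order of 1.41.

Which partner gives electrons? The cyclopentadiene has given up electron density at the transition state, and the substrate has taken up electron density at the transition state.

Where do the new bonds stand once the ring is closed? You find C3-C8 measuring 1.57 Å at the path's end and C7-C6 at 1.56 Å at the path's end.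

Now the energies. The scale is gas-phase electronic energy, from the separated molecules. How high is the climb? It comes out as a barrier of 14.8 kcal/mol. And where does the step end? The calculation puts it at a -24.4 kcal/mol reaction energy between the separate, relaxed molecules of the two sides. The barrier is that of a single initial conformer. The carbonyl group on the alkene lies under the diene (endo), and the other approach is not told here.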